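`C[C:1]#[N+:5][N-:6][C:8](F)=[CH2:3]`

A methyl group sits on C1 and a fluorine on C8, and C3 is a methylene end, the outer carbon of the vinyl unit on N6. The step runs `C[C:1]#[N+:5][N-:6][C:8](F)=[CH2:3]>>C[C:1]1=[N:5][N:6]=[C:8](F)[CH2:3]1`. The reactant is an open chain, C1, N5, N6, C8, C3, with formal charges on its two nitrogens: C1 is triple-bonded to a positive N5, and a negative N6 links N5 to C8, which is double-bonded to C3. The two ends of that chain meet: C1-C3 forms. In the same step C8-C3 drops to a single bond, N6-C8 rises to a double bond, and C1-N5 goes from triple to double. The product is an uncharged five-membered ring with its two nitrogens adjacent. In it C3 is a methylene between C1 and C8, and C1 and C8 each carry a double bond to a ring nitrogen.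
36 reactions that we have computed ourselves make up a card (a summary in numbers, counted over reactions of one class) of this reaction's class: each is, as drawn, a 1,5-electrocyclisation of an N-vinyl nitrile imine; all of them start from an N-vinyl nitrile imine with methyl on the nitrile carbon and a group on the vinyl carbon that bears nitrogen. All energies here are electronic, at ωB97M-V/def2-TZVP//B3LYP-D3(BJ)/def2-SVP in the gas phase, and a barrier is measured from the minimum at the reactant end of the path. From 12.4 kcal/mol to 15.4 kcal/mol run the middle eight tenths of the card's barriers; the median of all is 14.4 kcal/mol. Estimating each member by the median of all the others gives a mean absolute error of 0.9 kcal/mol, and 86% of the members come out within two kcal/mol. For this reaction the estimate, the median of the other members, is 14.3 kcal/mol. This reaction's own calculation finds a barrier of 16.1 kcal/mol. The range of eight in ten of the card's barriers has this one over its upper end. The estimate came out 1.8 kcal/mol too low, a miss larger than the card's mean error of 0.9 kcal/mol. At the saddle point, for C1-C3 the card's middle eight tenths run from 2.40 Å to 2.48 Å, the card's estimate is 2.41 Å, the calculated length 2.42 Å.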